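`C[C:9]#[N+:8][S-:3].CC[CH:6]=[C:7](C)C>>CC[C@@H:6]1[S:3][N:8]=[C:9](C)[C:7]1(C)C`

`N#CC[C:9]#[N+:8][S-:3].CC[CH:6]=[C:7](C)C>>CC[C@H:6]1[S:3][N:8]=[C:9](CC#N)[C:7]1(C)C`

The two reactions shown share their class: either one, taken from left to right as drawn, is a 1,3-dipolar cycloaddition of a nitrile sulfide to an alkene.

Same in both members: the alkene on the left-hand side, with C6 carrying an ethyl group and one hydrogen, and C7 carrying two methyl groups. Its partner on that side is the nitrile sulfide, an open chain of C9, N8 and S3, with a triple bond between C9 and N8, a formal positive charge on N8 and a formal negative charge on S3. The right-hand side of each reaction is one molecule: a five-membered ring with one sulfur, one nitrogen and three carbons, and no formal charges. Ring order: S3, N8, C9, C7, C6. Two bonds form: C9-C7 and S3-C6. C7-C6 drops to a single bond. C9-N8, triple on the left, is double on the right. Every atom pair bonded on the left stays bonded on the right. The one change between members is the group on C9: a methyl group in the methyl member, and in the cyanomethyl member a cyanomethyl group, a methylene carbon bearing a cyano group. On both sides that group sits directly on C9, an atom whose bonds change: at the carbon end of the chain on the left, on the ring carbon between N8 and C7 on the right. The cyano group of the cyanomethyl member stands one carbon away from C9.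

Structures are not part of the comparison: reactants and products are the gas-phase ones in both media; one definition serves both members: right-hand side less left-hand side, taken between the separate, relaxed molecules of the two sides; lower means more negative or less positive, and a lower member is named only where the two differ by more than 1.0 kcal/mol; the reaction energies compared are electronic ones, from the single level B3LYP-D3(BJ)/def2-SVP.

In the gas phase the methyl member shows a reaction energy of -42.0 kcal/mol, the cyanomethyl member one of -50.3 kcal/mol: a difference of 8.3 kcal/mol, and the cyanomethyl member lies lower.

The methyl member's reaction energy in a conductor-like polarizable continuum model of toluene amounts to -40.6 kcal/mol, the cyanomethyl member's to -48.9 kcal/mol; the cyanomethyl member's reaction energy is the lower of the two, by 8.3 kcal/mol.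

The difference, the cyanomethyl member's reaction energy less the methyl member's, is itself a reaction energy: that of a formal exchange, the cyanomethyl member's reaction run forwards and the methyl member's run backwards.

Between the gas phase and the conductor-like model of toluene the shifts in reaction energy are +1.4 kcal/mol for the methyl member, +1.4 kcal/mol for the cyanomethyl member; the difference is -8.3 kcal/mol both times: unchanged to the tenth.

From 621 reactions of this class 1,131 pairs were formed and counted: this change of medium shifts a reaction energy by 1.4 kcal/mol and the difference within a pair by 0.4 kcal/mol, median sizes; in eight pairs out of ten the difference changes by at most 0.8 kcal/mol; ranking is possible in the gas phase for 879 pairs: in the conductor-like model of toluene the ranking comes out the same in 854, opposite in 1, too close to call in 24; that count includes this pair.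

On a further pair from this class, the difference in the gas phase serves as the estimate in the conductor-like model of toluene, to within 0.8 kcal/mol eight times out of ten; in 854 of the 879 ranked pairs the lower member stays the same; the 0.4 kcal/mol of a difference compares with 1.4 kcal/mol for a reaction energy on its own: at least double; whether the continuum model is right in itself, these counts do not say.

The rule holds exactly here: the difference is the same to the tenth at both settings; and the cyanomethyl member keeps the lower reaction energy from the gas phase to the conductor-like model of toluene.

How often such an estimate holds was counted on some computed cases of the class; for further cases it may hold less often.

On the same geometries the more reliable ωB97M-V/def2-TZVP gives gas-phase reaction energies of -49.9 kcal/mol for the methyl member and -58.9 kcal/mol for the cyanomethyl member.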